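A: Start from the drawn structure, `C[c:9]1[n:2][c:3](C)[nH][cH:6]1`. It is a ring of five atoms. C9 carries a methyl group and sits between N2 and C6. C3 carries the other methyl group and sits between N2 and the nitrogen that bears hydrogen. C6 bears a hydrogen and is joined to that same nitrogen.

B: And the product?

A: `C[C:9]1=[N:2][C:3]2(C)N[CH:6]12`. The ring atoms are all still there, joined as they were, with one link added across the ring: C3-C6 forms.

B: Then C3, C6 and the nitrogen bearing hydrogen make a small ring in the product, fused to a ring of C9, N2, C3 and C6. What happens to the double bonds?

A: In the product a double bond is drawn between C9 and N2. C3 has four single bonds there: to N2, to its methyl group, to the other nitrogen and to C6.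

B: Which atoms react at the saddle point?

A: The reacting atoms C3 and C6 form a ring of three atoms there with the bridging nitrogen.

B: Fine. The open questions: how high is the climb, and how does its height move when the same structures are taken to other levels? From where do you count?

A: The convention is this: barriers are counted from the minimum at the reactant end of the path; unless something else is named they are given in electronic energy, in the gas phase, at B3LYP-D3(BJ)/def2-SVP.

B: So, the level of the geometry itself.

A: The calculation gives a 103.2 kcal/mol barrier in electronic energy above the minimum at the reactant end of the path at B3LYP-D3(BJ)/def2-SVP in the gas phase.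

B: And the energy of the bicyclic end?

A: The calculation gives a reaction energy of 79.5 kcal/mol in electronic energy between the minima at the two ends of the path at B3LYP-D3(BJ)/def2-SVP in the gas phase.

B: Next by name is the level that lacks the dispersion term.

A: There the calculation gives a 103.0 kcal/mol barrier in electronic energy above the minimum at the reactant end of the path at B3LYP/def2-SVP//B3LYP-D3(BJ)/def2-SVP in the gas phase. For the two ends it gives a reaction energy of 79.1 kcal/mol in electronic energy between the minima at the two ends of the path at B3LYP/def2-SVP//B3LYP-D3(BJ)/def2-SVP in the gas phase.

B: What is the shift?

A: By the calculation, going from B3LYP-D3(BJ)/def2-SVP to B3LYP/def2-SVP//B3LYP-D3(BJ)/def2-SVP, in electronic energy in the gas phase, moves the barrier, counted from the minimum at the reactant end of the path, by 0.2 kcal/mol, which counts as about the same.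

B: Then the third level.

A: The calculation gives a 96.8 kcal/mol barrier in electronic energy above the minimum at the reactant end of the path at ωB97M-V/def2-TZVP//B3LYP-D3(BJ)/def2-SVP in the gas phase, and for the two ends a reaction energy of 72.5 kcal/mol in electronic energy between the minima at the two ends of the path at ωB97M-V/def2-TZVP//B3LYP-D3(BJ)/def2-SVP in the gas phase.

B: And against the geometry's own level?

A: By the calculation, going from B3LYP-D3(BJ)/def2-SVP to ωB97M-V/def2-TZVP//B3LYP-D3(BJ)/def2-SVP, in electronic energy in the gas phase, lowers the barrier, counted from the minimum at the reactant end of the path, by 6.4 kcal/mol.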